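`C[C:1]#[N+:3][CH2-:5].CS[C:6](C)=[CH2:7]>>CS[C@@:6]1(C)[CH2:5][N:3]=[C:1](C)[CH2:7]1`

`C[C:1]#[N+:3][CH2-:5].CC(=O)[C:6](C)=[CH2:7]>>CC(=O)[C@:6]1(C)[CH2:5][N:3]=[C:1](C)[CH2:7]1`

One class holds both reactions shown: taken from left to right as drawn, either one is a 1,3-dipolar cycloaddition of a nitrile ylide to an alkene.

Same in both the methylthio member and the acetyl member: the left-hand side holds the ylide and an alkene. In the ylide, C1 carries a methyl group and is triple-bonded to N3, which bears the positive charge. N3 is also bonded to C5, a methylene end with the negative charge. In the alkene, the methylene end C7 is double-bonded to C6, and C6 carries a methyl group. The right-hand side is one neutral five-membered ring made of C1, N3, C5, C6 and C7. C1-C7 is a new bond, and so is C5-C6. No bond breaks outright. C7-C6 drops to a single bond, the carbon-nitrogen triple bond of the ylide appears as the double bond of the ring, and the formal charges are gone. The one changed group stands on C6: in the methylthio member a methylthio group bonded through sulfur, in the acetyl member an acetyl group bonded through its carbonyl carbon. On the left-hand side it sits directly on C6, an alkene carbon. On the right-hand side it sits on that same atom, now a ring carbon at one end of the new bond C5-C6 and bonded to C7, an end of the new bond C1-C7.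

Only the medium changes; the reaction energies stay electronic and at B3LYP-D3(BJ)/def2-SVP; lower means more negative or less positive, and a lower member is named only where the two differ by more than 1.0 kcal/mol; structures are not part of the comparison: reactants and products are the gas-phase ones in both media; a reaction energy is, for both members, the difference between the separate, relaxed molecules of the two sides, left-hand side subtracted from right-hand side.

Taken in the gas phase, the reaction energy is -71.3 kcal/mol in the methylthio member's case and -68.7 kcal/mol in the acetyl member's; the difference comes to 2.6 kcal/mol, and the lower value belongs to the methylthio member.

For the reaction energy in a conductor-like polarizable continuum model of acetonitrile the calculation returns -71.3 kcal/mol for the methylthio member and -68.7 kcal/mol for the acetyl member, so that the methylthio member lies 2.6 kcal/mol lower.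

The acetyl member's reaction energy less the methylthio member's equals the energy of an exchange on paper, in which the acetyl member's reaction runs forwards and the methylthio member's backwards.

As the medium changes, the methylthio member's reaction energy shifts by 0.0 kcal/mol, the acetyl member's by 0.0 kcal/mol: the difference stays at +2.6 kcal/mol, the same to the tenth.

From 176 reactions of this class 149 pairs were formed and counted: by size, reaction energies shift by 0.5 kcal/mol in the median and differences change by 0.4 kcal/mol; eight in ten differences change by no more than 0.6 kcal/mol; a lower member is named in the gas phase in 115 pairs; in the conductor-like model of acetonitrile that member stays lower in 111, gives way in none, and the call is too close in 4; that count includes this pair.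

Looking ahead to the next pair of this class, the difference in the gas phase is kept as the estimate in the conductor-like model of acetonitrile, with 0.6 kcal/mol either way covering eight cases out of ten; the ranking is kept in 111 of 115 ranked pairs; one reaction energy alone shifts by 0.5 kcal/mol in the median, more than the 0.4 kcal/mol of a difference but short of double; the 0.6 kcal/mol reflects how the differences scatter, not how accurate the continuum model is.

In this pair the difference is the same to the tenth at both settings, within the rule's 0.6 kcal/mol; the ranking is the same both times: the methylthio member lies lower in the gas phase and in the conductor-like model of acetonitrile.

How often such an estimate holds was counted on some computed cases of the class; for further cases it may hold less often.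

On the same geometries the more reliable ωB97M-V/def2-TZVP gives gas-phase reaction energies of -77.9 kcal/mol for the methylthio member and -76.1 kcal/mol for the acetyl member.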